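A: Read the bonds off this reaction: `C[C:1]1=[C:2](c2ccccn2)[N:5](C)[C:3](=[O:4])[C:9]1=O>>C[C:1](/[C:2](c1ccccn1)=[N:5]/C)=[C:9]=O.[C-:3]#[O+:4]`. N5-C3 and C3-C9 break, which frees C3 with O4 as carbon monoxide. C3-O4 ends as the triple bond of that molecule. N5-C2 rises to a double bond, C9-C1 rises to a double bond, and C1-C2 drops to a single bond.

B: What does the starting ring look like?

A: It has five atoms: N5, C3, C9, C1 and C2. C3 and C9 are the two carbonyl carbons, N5 bears a methyl group, C1 bears another, and C2 bears the pyridine ring.

B: And what do we call the step?

A: As drawn, from left to right, this step is a loss of carbon monoxide from a pyrrole-2,3-dione to an imidoylketene.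

B: Two questions stay open. How high is the saddle point between these two ends, and which of the possible numbers do we call the barrier?

A: Start with the convention: the level is ωB97M-V/def2-TZVP//B3LYP-D3(BJ)/def2-SVP in the gas phase and the energies are given in electronic energy, unless something else is named; a barrier is counted from the reactant at its lowest located minimum. On it, the step carries a barrier of 48.6 kcal/mol in electronic energy above the reactant at its lowest located minimum at ωB97M-V/def2-TZVP//B3LYP-D3(BJ)/def2-SVP in the gas phase.

B: That is the bare electronic number. Where does the barrier stand as the thermal terms come in, one kind at a time?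

A: With zero-point energy, the step shows a barrier of 44.9 kcal/mol in electronic energy with zero-point energy above the reactant at its lowest located minimum at ωB97M-V/def2-TZVP//B3LYP-D3(BJ)/def2-SVP in the gas phase. Enthalpy brings a barrier of 45.8 kcal/mol in enthalpy above the reactant at its lowest located minimum at ωB97M-V/def2-TZVP//B3LYP-D3(BJ)/def2-SVP in the gas phase. Free energy brings a barrier of 43.1 kcal/mol in free energy (harmonic, 1 atm) above the reactant at its lowest located minimum at ωB97M-V/def2-TZVP//B3LYP-D3(BJ)/def2-SVP in the gas phase.

B: That free energy treats every low mode harmonically. What does the other treatment give?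

A: With low modes after Grimme, the step carries a barrier of 43.8 kcal/mol in free energy (low modes after Grimme, 1 atm) above the reactant at its lowest located minimum at ωB97M-V/def2-TZVP//B3LYP-D3(BJ)/def2-SVP in the gas phase.

B: What does the standard state mean here?

A: For a dissolved species, it is the reference concentration at which its free energy is quoted.

B: Which values belong to the molar state?

A: The harmonic treatment gives a barrier of 43.1 kcal/mol in free energy (harmonic, 1 M) above the reactant at its lowest located minimum at ωB97M-V/def2-TZVP//B3LYP-D3(BJ)/def2-SVP in the gas phase. The Grimme treatment gives a barrier of 43.8 kcal/mol in free energy (low modes after Grimme, 1 M) above the reactant at its lowest located minimum at ωB97M-V/def2-TZVP//B3LYP-D3(BJ)/def2-SVP in the gas phase.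

B: Keep the geometries and change the method. Where does the saddle point land?

A: On the geometries optimised at B3LYP-D3(BJ)/def2-SVP, the saddle point's and those of the minima on both sides, the barrier in electronic energy above the reactant at its lowest located minimum in the gas phase comes to 52.2 kcal/mol at B3LYP-D3(BJ)/def2-SVP, 48.5 kcal/mol at M06-2X/6-311+G(d,p), 60.2 kcal/mol at PBE0-D3(BJ)/def2-SVP, 52.1 kcal/mol at ωB97X-D/def2-TZVP and 48.6 kcal/mol at ωB97M-V/def2-TZVP.

B: And each one against the method that made the geometries?

A: Take them in turn. In electronic energy in the gas phase, the change from B3LYP-D3(BJ)/def2-SVP to M06-2X/6-311+G(d,p)//B3LYP-D3(BJ)/def2-SVP lowers the barrier, counted from the reactant at its lowest located minimum, by 3.7 kcal/mol. Next, in electronic energy in the gas phase, the change from B3LYP-D3(BJ)/def2-SVP to PBE0-D3(BJ)/def2-SVP//B3LYP-D3(BJ)/def2-SVP raises the barrier, counted from the reactant at its lowest located minimum, by 8.0 kcal/mol. Finally, in electronic energy in the gas phase, the change from B3LYP-D3(BJ)/def2-SVP to ωB97X-D/def2-TZVP//B3LYP-D3(BJ)/def2-SVP moves the barrier, counted from the reactant at its lowest located minimum, by 0.1 kcal/mol, which counts as about the same.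

B: What happens once a continuum surrounds the molecule?

A: Going from the gas phase to a conductor-like polarizable continuum model of toluene at B3LYP-D3(BJ)/def2-SVP, in electronic energy, raises the barrier, counted from the reactant at its lowest located minimum, by 2.1 kcal/mol. With the second model of that solvent, going from the gas phase to the SMD (solvation model based on density) continuum model of toluene at B3LYP-D3(BJ)/def2-SVP, in electronic energy, raises the barrier, counted from the reactant at its lowest located minimum, by 4.3 kcal/mol.

B: And with the other solvent?

A: Going from the gas phase to a conductor-like polarizable continuum model of acetonitrile at B3LYP-D3(BJ)/def2-SVP, in electronic energy, raises the barrier, counted from the reactant at its lowest located minimum, by 4.0 kcal/mol. Likewise, going from the gas phase to the SMD (solvation model based on density) continuum model of acetonitrile at B3LYP-D3(BJ)/def2-SVP, in electronic energy, raises the barrier, counted from the reactant at its lowest located minimum, by 5.8 kcal/mol.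

B: Where does the step lead?

A: The step shows a 43.0 kcal/mol reaction energy in electronic energy between the minima at the two ends of the path at B3LYP-D3(BJ)/def2-SVP in the gas phase. It has a 33.3 kcal/mol reaction energy in electronic energy between the minima at the two ends of the path at ωB97M-V/def2-TZVP//B3LYP-D3(BJ)/def2-SVP in the gas phase.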